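The reactant `C[CH2:8]/[C:1](=[C:2](/N)[OH:3])[NH2:7]` is an alkene whose two carbons, C1 and C2, are both substituted with heteroatoms. C1 carries the amino nitrogen N7 and the methylene carbon C8 of an ethyl group. C2 carries a second amino group and the hydroxyl oxygen O3, which holds H3. The products are ethane, `C[CH3:8]`, and the fragment `N[C:2](=[O:3])[C-:1]=[NH2+:7]`, drawn with a carbonyl group at C2, a formal negative charge on C1 and a formal positive charge on N7. Setting the two sides next to each other gives the list of changes. C8-C1 breaks and O3-H3 breaks, while C8-H3 forms. In the drawing C2-O3 rises to a double bond, C1-N7 rises to a double bond, and C2-C1 drops to a single bond. The reacting atoms H3, O3, C2, C1 and C8 form a ring of five atoms at the transition state.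

What would one expect from the structures alone? The forecaster reasoned that a ring of five atoms is tight for handing a hydrogen from oxygen to carbon. It reasoned that breaking a carbon-carbon single bond is costly in itself, and that the departing ethyl group should offer no stabilisation. The forecaster judged that the charge-separated fragment should lie high above the reactant, so the barrier was expected to be high too. The forecaster thought that moving a hydrogen should be easier to advance than cleaving a bond between two heavy atoms. It therefore expected O3-H3 to be stretched beyond the middle of its change, while C8-C1 was expected to be elongated yet still to hold appreciable bonding.

The geometry of the saddle point comes next. The calculation gives lengths of 1.31 Å for C8-H3 and 2.06 Å for C8-C1 and 1.33 Å for O3-H3 at the transition state. For the carbon-carbon bond, the forecast of 2.15 Å for C8-C1 came out 0.09 Å too long, which counts as a hit. For the bond from oxygen to hydrogen, the forecast of 1.35 Å for O3-H3 came out 0.02 Å too long, which counts as a hit.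

How far has each bond come? Distances of different kinds of bond are awkward to set against each other, and bond orders serve instead: charges are IAO charges and bond orders are Wiberg bond orders in the IAO basis, at B3LYP-D3(BJ)/def2-SVP on the data set's geometries. On the two breaking bonds: O3-H3 has made 60% of its change in bond order at the transition state, and C8-C1 has made 57% of its change in bond order. For the forming bond, C8-H3 has made 48% of its change in bond order. On which breaking bond is further along: the blind forecast that O3-H3 would be further along than C8-C1 at the transition state does not hold: O3-H3 and C8-C1 are about equally far along at the transition state. The calculation also gives a synchronicity of 0.93 at the transition state, and the transition state is central. The three bonds of the remaining fragment can be asked about as well. At the saddle point the calculation finds a C2-O3 bond order of 1.35 at the transition state, a C2-C1 bond order of 1.33 and a C1-N7 bond order of 1.35. Where does the charge sit while H3 bridges oxygen and carbon? The calculation finds a charge of 0.28 e on H3 between a charge of -0.51 e on O3 and a charge of -0.41 e on C8.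

Only now the energies, and with them a convention: barriers are counted from the reactant as the data set optimised it on its own; unless something else is named they are given in electronic energy, in the gas phase, at B3LYP-D3/TZVP. The energies are the RGD1 data set's own, at B3LYP-D3/TZVP; the set assigned the saddle point to this reaction with a trained classifier and reports no path followed from it at a DFT level; bond orders and charges are ours, at B3LYP-D3(BJ)/def2-SVP on the data set's geometries. For the height of the saddle point the calculation gives a barrier of 67.8 kcal/mol in electronic energy at B3LYP-D3/TZVP in the gas phase (above the reactant as the data set optimised it on its own). Against this number, the blind forecast of 62.0 kcal/mol for the barrier in electronic energy at B3LYP-D3/TZVP in the gas phase (above the reactant as the data set optimised it on its own) came out 5.8 kcal/mol too low. For the comparison of the two sides the calculation gives a reaction energy of 22.1 kcal/mol in electronic energy at B3LYP-D3/TZVP in the gas phase (between the molecules of the two sides, each as the data set optimised it on its own). For the back reaction, in which ethane and the fragment recombine, it gives a reverse barrier of 45.7 kcal/mol in electronic energy at B3LYP-D3/TZVP in the gas phase (above the separate products, each as the data set optimised it on its own).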